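In `C[C:5](=[O:1])[C:7](c1ccccn1)=[C:6]=[O:10].C[CH:2]=[O:9]>>C[C:5]1=[C:7](c2ccccn2)[C:6](=[O:10])[O:9][C@H:2](C)[O:1]1`, two bonds have to be made, O1-C2 and C6-O9, and none has to break outright. As drawn, from left to right, this step is a [4+2] cycloaddition of an alpha-oxoketene with a carbonyl compound to a 1,3-dioxin-4-one.

What else has to change in the drawn bonds? In the carbonyl compound `C[CH:2]=[O:9]`, C2-O9 drops to a single bond. In the alpha-oxoketene `C[C:5](=[O:1])[C:7](=[C:6]=[O:10])c1ccccn1`, O1-C5 drops to a single bond, C7-C6 drops to a single bond, and C5-C7 rises to a double bond. The pyridine ring stays on C7. The product `C[C:5]1=[C:7](c2ccccn2)[C:6](=[O:10])[O:9][C@H:2](C)[O:1]1` holds a six-membered ring of O1, C2, O9, C6, C7 and C5.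

Where do the structures of this step come from? The saddle point and the minima on both sides were optimised at B3LYP-D3(BJ)/def2-SVP. Every other level named here is a single point on those geometries. Three questions are open. How high is the barrier at the geometry's own level? What do the other levels give for this saddle point? How far does each of them stand from the geometry's own level?

Now the first of these. What follows is electronic energy at B3LYP-D3(BJ)/def2-SVP in the gas phase wherever nothing else is named, with each barrier counted from the separated molecules. For the passage from `CC(=O)C(=C=O)c1ccccn1` and `CC=O` to the saddle point, the calculation finds a 4.0 kcal/mol barrier in electronic energy above the separated molecules at B3LYP-D3(BJ)/def2-SVP in the gas phase.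

What do the single points give for the same passage? The next level yields an 8.7 kcal/mol barrier in electronic energy above the separated molecules at M06-2X/def2-TZVP//B3LYP-D3(BJ)/def2-SVP in the gas phase. The remaining level yields a 6.3 kcal/mol barrier in electronic energy above the separated molecules at ωB97X-D/def2-SVP//B3LYP-D3(BJ)/def2-SVP in the gas phase.

And the whole step, from the two reactants to the ring? On the optimised minima it carries a reaction energy in electronic energy between the separate, relaxed molecules of the two sides at B3LYP-D3(BJ)/def2-SVP in the gas phase that comes to -32.7 kcal/mol. The first single point brings a reaction energy in electronic energy between the separate, relaxed molecules of the two sides at M06-2X/def2-TZVP//B3LYP-D3(BJ)/def2-SVP in the gas phase that comes to -33.4 kcal/mol. The second brings a reaction energy in electronic energy between the separate, relaxed molecules of the two sides at ωB97X-D/def2-SVP//B3LYP-D3(BJ)/def2-SVP in the gas phase that comes to -36.3 kcal/mol.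

That leaves the distance between the barriers, taken in the same order of levels. Going from B3LYP-D3(BJ)/def2-SVP to M06-2X/def2-TZVP//B3LYP-D3(BJ)/def2-SVP, in electronic energy in the gas phase, raises the barrier, counted from the separated molecules, by 4.7 kcal/mol. For the remaining level, going from B3LYP-D3(BJ)/def2-SVP to ωB97X-D/def2-SVP//B3LYP-D3(BJ)/def2-SVP, in electronic energy in the gas phase, raises the barrier, counted from the separated molecules, by 2.3 kcal/mol.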